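In `C[SiH:2](C)[CH2:7]/[CH:4]=[CH:6]/c1cccc(F)c1>>C[SiH:2](C)[C@H:6](c1cccc(F)c1)[CH:4]=[CH2:7]`, Si2-C6 forms, Si2-C7 breaks, C7-C4 rises to a double bond and C4-C6 drops to a single bond. The reactant is an organosilane built on a three-carbon chain, C7, C4 and C6, with no formal charge on any atom. Si2 carries two methyl groups and one hydrogen, and its fourth bond goes to the methylene carbon C7. C4, the middle atom of the chain, bears one hydrogen. C6, at the other end of the chain, bears one hydrogen and a phenyl ring with a fluorine atom in the meta position to C6. Across the C4-C6 double bond, C7 and the aryl ring stand trans in the drawing. The product, an isomer of the reactant, has silicon on the carbon that holds the aryl ring: C6 now bears Si2, the aryl ring and one hydrogen, with a defined configuration as drawn, and C7 is a terminal methylene group doubly bonded to C4. For this reaction's class there is a card (the numbers of one class's reactions, counted together), made from 33 reactions that we computed ourselves; as drawn, each is a 1,3-silyl shift of an allylsilane; these reactions all start from an (E)- or (Z)-3-substituted allylsilane with three hydrogens on silicon, an (E)-3-substituted allyldimethylsilane, or an (E)-crotylsilane with two hydrogens and an aryl or tert-butyl group on silicon. At ωB97M-V/def2-TZVP//B3LYP-D3(BJ)/def2-SVP in the gas phase, all energies are electronic; a barrier counts from the minimum at the reactant end of the path. The barriers on the card centre on a median of 47.1 kcal/mol and, for eight of ten, stay between 45.4 kcal/mol and 49.9 kcal/mol. As an estimate for a member left out, the median of the others has a mean absolute error of 1.8 kcal/mol; for 76% of the members it lies within two kcal/mol. This reaction's own estimate, made without it, is 47.0 kcal/mol. Calculated, this reaction's barrier is 47.3 kcal/mol. That lies inside the span of the card's middle eight tenths. The estimate stands 0.3 kcal/mol too low, which is smaller than the 1.8 kcal/mol that the card errs by on the mean. At the saddle point, Si2-C6 measures 2.29 Å to 2.40 Å in eight of ten of the card's reactions, 2.36 Å by the card's estimate and 2.40 Å in the calculation; Si2-C7 measures 2.33 Å to 2.49 Å in eight of ten of the card's reactions, 2.37 Å by the card's estimate and 2.47 Å in the calculation.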